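Start with what sits on and next to the reacting atoms, as drawn: `COC(=O)[CH:8]=[N+:4]=[N-:5].c1coc([C:7]#[N:2])n1>>COC(=O)[C@@H:8]1[N:4]=[N:5][N:2]=[C:7]1c1ncco1`. As drawn, from left to right, this step is a 1,3-dipolar cycloaddition of a diazo compound to a nitrile.

On the left is `COC(=O)[CH:8]=[N+:4]=[N-:5]`, methyl diazoacetate. C8 bears one hydrogen and the methyl ester group, attached through the ester's carbonyl carbon, and it is drawn doubly bonded to N4. N4 is the middle nitrogen of the diazo unit and carries the formal positive charge; N5 is the terminal nitrogen and carries the formal negative charge.

The partner is `[N:2]#[C:7]c1ncco1`, an oxazole with a cyano group. The ring of that molecule has five atoms: one oxygen, one nitrogen and three carbons. The cyano carbon C7 is attached to the ring carbon that lies between the ring oxygen and the ring nitrogen. N2 is the terminal nitrogen of the cyano group, triply bonded to C7 and bearing nothing else.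

Two bonds form, both between the two molecules. C8-C7 forms between the diazo carbon and the cyano carbon, and N5-N2 forms between the two terminal nitrogens. C8-N4 drops to a single bond. C7-N2 drops to a double bond. At the transition state the reacting atoms C8, N4, N5, N2 and C7 form a ring of five atoms, and the ester carbonyl group is s-trans to the C8-N4 bond.

New in the product `COC(=O)[C@@H:8]1[N:4]=[N:5][N:2]=[C:7]1c1ncco1` is a five-membered ring of two carbons and three nitrogens, with no formal charges on it. C8 is now a stereocentre bearing its hydrogen and the ester group, and C7 bears the oxazole ring.

In this class two molecules meet at the saddle point; level, geometries and harmonic frequencies: B3LYP-D3(BJ)/def2-SVP, gas phase; both barriers count from the separated molecules. Vibrations keep half a quantum each even at absolute zero: the zero-point energy; its change on the way to the saddle point goes into the barrier. The barrier goes from 17.7 kcal/mol in electronic energy to 18.6 kcal/mol with zero-point energy: by +0.9 kcal/mol. In the 47 reactions counted for this class the median correction is +1.4 kcal/mol, four in five from +0.9 kcal/mol to +1.8 kcal/mol. Among these reactions a correction of +1.4 kcal/mol brought the electronic barrier to the one with zero-point energy, within a margin of 0.5 kcal/mol, in at least four cases in five. This reaction's own sum, 19.1 kcal/mol, misses the computed 18.6 kcal/mol by 0.5 kcal/mol: inside the margin.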